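I start with the bonds to be made and broken in `C[C:7]1(C)[O:5][CH:4]=[C:9]1c1ncco1>>C[C:7](C)=[C:9](c1ncco1)[CH:4]=[O:5]`. O5-C7 breaks, and it is the one bond that goes. O5-C4 rises to a double bond, C9-C7 rises to a double bond, and C4-C9 drops to a single bond. Now I read the rest of the drawing. The left side holds a four-membered ring with one oxygen in it. O5 is bonded to C4 and C7. C7 carries two methyl groups. C9 carries a five-membered ring with nitrogen and oxygen in it, and that ring is drawn alike on both sides. On the right, C4 bears O5 as an aldehyde carbon.

The step drawn here, read from left to right, is a four-electron ring opening of a 2H-oxete.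

I have one step to deal with, so I ask my questions plainly. How high is the barrier? Which of several correct numbers do I call the barrier? What becomes of it when the kind of energy changes? What becomes of it when the level changes on the same geometries? Where does the step lead?

I need a convention before any energy, and I commit to this one: unless something else is named, barriers are counted from the reactant at its lowest located minimum and given in electronic energy, in the gas phase, at ωB97M-V/def2-TZVP//B3LYP-D3(BJ)/def2-SVP. My anchor is a barrier that comes to 26.0 kcal/mol above the reactant at its lowest located minimum, in electronic energy at ωB97M-V/def2-TZVP//B3LYP-D3(BJ)/def2-SVP in the gas phase.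

Now I walk through the kinds of energy, one at a time. Zero-point energy comes next, and I write down a barrier that comes to 24.1 kcal/mol above the reactant at its lowest located minimum, in electronic energy with zero-point energy at ωB97M-V/def2-TZVP//B3LYP-D3(BJ)/def2-SVP in the gas phase. Enthalpy is my next stop, with a barrier that comes to 24.2 kcal/mol above the reactant at its lowest located minimum, in enthalpy at ωB97M-V/def2-TZVP//B3LYP-D3(BJ)/def2-SVP in the gas phase. Free energy comes after that, and I note a barrier that comes to 24.1 kcal/mol above the reactant at its lowest located minimum, in free energy (harmonic, 1 atm) at ωB97M-V/def2-TZVP//B3LYP-D3(BJ)/def2-SVP in the gas phase. I change the treatment of the low modes and record a barrier that comes to 24.0 kcal/mol above the reactant at its lowest located minimum, in free energy (low modes after Grimme, 1 atm) at ωB97M-V/def2-TZVP//B3LYP-D3(BJ)/def2-SVP in the gas phase.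

One more choice remains. A standard state is the fixed reference concentration or pressure of each species at which a free energy is quoted. Back on the harmonic footing, I write a barrier that comes to 24.1 kcal/mol above the reactant at its lowest located minimum, in free energy (harmonic, 1 M) at ωB97M-V/def2-TZVP//B3LYP-D3(BJ)/def2-SVP in the gas phase. With both changes in place, I keep a barrier that comes to 24.0 kcal/mol above the reactant at its lowest located minimum, in free energy (low modes after Grimme, 1 M) at ωB97M-V/def2-TZVP//B3LYP-D3(BJ)/def2-SVP in the gas phase. I check that same move at the level of the geometry: going from electronic energy to free energy (low modes after Grimme, 1 M) at B3LYP-D3(BJ)/def2-SVP in the gas phase lowers the barrier, counted from the reactant at its lowest located minimum, by 2.0 kcal/mol.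

Next I hold the geometries still and change the method alone. Side by side, the barrier in electronic energy above the reactant at its lowest located minimum in the gas phase, always with the saddle point and the minima on both sides as optimised at B3LYP-D3(BJ)/def2-SVP, comes to 22.4 kcal/mol at B3LYP-D3(BJ)/def2-SVP, 25.2 kcal/mol at PBE0-D3(BJ)/def2-TZVP, 25.5 kcal/mol at ωB97X-D/6-311+G(d,p), 26.0 kcal/mol at ωB97X-D/def2-TZVP and 26.0 kcal/mol at ωB97M-V/def2-TZVP. I take the shifts one by one and commit each to memory. To begin, going from B3LYP-D3(BJ)/def2-SVP to PBE0-D3(BJ)/def2-TZVP//B3LYP-D3(BJ)/def2-SVP, in electronic energy in the gas phase, raises the barrier, counted from the reactant at its lowest located minimum, by 2.8 kcal/mol. Next, going from B3LYP-D3(BJ)/def2-SVP to ωB97X-D/6-311+G(d,p)//B3LYP-D3(BJ)/def2-SVP, in electronic energy in the gas phase, raises the barrier, counted from the reactant at its lowest located minimum, by 3.1 kcal/mol. For the third, going from B3LYP-D3(BJ)/def2-SVP to ωB97X-D/def2-TZVP//B3LYP-D3(BJ)/def2-SVP, in electronic energy in the gas phase, raises the barrier, counted from the reactant at its lowest located minimum, by 3.6 kcal/mol.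

That leaves the end of the path. The step ends with a reaction energy of -15.3 kcal/mol between the minima at the two ends of the path, in electronic energy at ωB97M-V/def2-TZVP//B3LYP-D3(BJ)/def2-SVP in the gas phase. The same step carries a reaction energy of -19.2 kcal/mol between the minima at the two ends of the path, in electronic energy at B3LYP-D3(BJ)/def2-SVP in the gas phase.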